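`COC(=O)C[N+:8](=[CH2:2])[O-:7].c1cc(C[C:4]#[CH:6])co1`

The ring in which the bonds change has five atoms, C2, N8, O7, C4 and C6, and the drawn reaction shows where each of them starts: `COC(=O)C[N+:8](=[CH2:2])[O-:7].c1cc(C[C:4]#[CH:6])co1>>COC(=O)C[N:8]1[CH2:2][CH:6]=[C:4](Cc2ccoc2)[O:7]1`. C2 and O7 are the two ends of the nitrone, bridged by N8, which carries the ester side chain. C4 and C6 are the alkyne carbons, and C4 carries the methylene link to the furan ring. Two bonds form, C2-C6 and O7-C4. C2-N8 drops to a single bond, and C4-C6 drops from a triple to a double bond.

The step drawn here, read from left to right, is a 1,3-dipolar cycloaddition of a nitrone to an alkyne.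

What has to be known before anyone speaks of the barrier of this step? One saddle point can carry several correct numbers, so the kind of energy, the zero, the level and the medium all have to be named. How far apart do those numbers stand, and at which term does each one move? These questions need a convention. The setting, unless another is named: electronic energy, ωB97M-V/def2-TZVP//B3LYP-D3(BJ)/def2-SVP, the gas phase, with a barrier measured from the separated molecules.

On that convention the calculation finds an 8.3 kcal/mol barrier at ωB97M-V/def2-TZVP//B3LYP-D3(BJ)/def2-SVP in the gas phase, in electronic energy, above the separated molecules. That is the bare figure, and a sceptic asks what it leaves out. Vibration at its zero point comes next, and with it the saddle point stands at a 9.6 kcal/mol barrier at ωB97M-V/def2-TZVP//B3LYP-D3(BJ)/def2-SVP in the gas phase, in electronic energy with zero-point energy, above the separated molecules. At B3LYP-D3(BJ)/def2-SVP in the gas phase, electronic energy with zero-point energy in place of electronic energy raises the barrier, counted from the separated molecules, by 1.3 kcal/mol.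

Enthalpy is the following test, and it brings a 9.0 kcal/mol barrier at ωB97M-V/def2-TZVP//B3LYP-D3(BJ)/def2-SVP in the gas phase, in enthalpy, above the separated molecules. At B3LYP-D3(BJ)/def2-SVP in the gas phase, enthalpy in place of electronic energy moves the barrier, counted from the separated molecules, by 0.7 kcal/mol: the two values count as about the same.

What does free energy say? The harmonic treatment gives a 23.6 kcal/mol barrier at ωB97M-V/def2-TZVP//B3LYP-D3(BJ)/def2-SVP in the gas phase, in free energy (harmonic, 1 atm), above the separated molecules. At B3LYP-D3(BJ)/def2-SVP in the gas phase, free energy (harmonic, 1 atm) in place of electronic energy raises the barrier, counted from the separated molecules, by 15.3 kcal/mol.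

Can that number be trusted while its low modes stay harmonic? The low modes after Grimme give a 24.1 kcal/mol barrier at ωB97M-V/def2-TZVP//B3LYP-D3(BJ)/def2-SVP in the gas phase, in free energy (low modes after Grimme, 1 atm), above the separated molecules. At B3LYP-D3(BJ)/def2-SVP in the gas phase, free energy (low modes after Grimme, 1 atm) in place of electronic energy raises the barrier, counted from the separated molecules, by 15.8 kcal/mol.

One choice is still open, the standard state. The standard state of a free energy for dissolved species is the reference point of unit molar concentration, taken in place of a gas at unit pressure. On that reference the harmonic treatment gives a 21.7 kcal/mol barrier at ωB97M-V/def2-TZVP//B3LYP-D3(BJ)/def2-SVP in the gas phase, in free energy (harmonic, 1 M), above the separated molecules. The low modes after Grimme give a 22.2 kcal/mol barrier at ωB97M-V/def2-TZVP//B3LYP-D3(BJ)/def2-SVP in the gas phase, in free energy (low modes after Grimme, 1 M), above the separated molecules.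

Where does the step lead? The step shows a -45.6 kcal/mol reaction energy at B3LYP-D3(BJ)/def2-SVP in the gas phase, in electronic energy, between the minima at the two ends of the path. The path has a -47.4 kcal/mol reaction energy at ωB97M-V/def2-TZVP//B3LYP-D3(BJ)/def2-SVP in the gas phase, in electronic energy, between the minima at the two ends of the path.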